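The bonds that have to be made and broken can be read off the labels: `C[C@H](c1ccoc1)[CH:8]=[O+:1][BH3-:3]>>C[C@H](c1ccoc1)[CH2:8][O:1][BH2:3]`. As drawn, from left to right, this step is a hydride shift from boron to carbon in the Lewis adduct of a borane and a carbonyl compound.

H3-C8 forms and B3-H3 breaks: H3 passes from B3 to C8. In the reactant `[BH3-:3][O+:1]=[CH:8][C@H](C)c1ccoc1`, B3 carries three hydrogens, H3 among them, and a formal negative charge, and it is bonded to O1. O1 carries a formal positive charge and a double bond to C8. C8 has one hydrogen of its own and one carbon neighbour. That neighbour is a stereocentre bearing a methyl group, a hydrogen and a furan ring, a five-membered ring with one oxygen, joined through a ring carbon that is not next to the ring oxygen. C8-O1 drops to a single bond. In the product `[BH2:3][O:1][CH2:8][C@H](C)c1ccoc1`, C8 is a methylene carbon with two hydrogens, the former H3 one of them, and it stands between O1 and the stereocentre. B3 has two hydrogens left and O1 as its neighbour, and neither B3 nor O1 bears a formal charge.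

A barrier is counted from the reactant at its lowest located minimum; the level is B3LYP-D3(BJ)/def2-SVP throughout, and the kind of energy is electronic; every structure stays as optimised in the gas phase; a solvent model changes the energy alone. This step has a barrier of 17.0 kcal/mol in the gas phase and one of 18.6 kcal/mol in a conductor-like polarizable continuum model of toluene: the change of medium shifts the barrier by +1.6 kcal/mol. Across the 257 steps counted in this class, this change of medium moves the barrier by +1.5 kcal/mol in the median; +1.1 kcal/mol to +1.9 kcal/mol covers eight of ten steps; this step belongs to those counted and lies within that span. For a further step that belongs to this class, add 1.5 kcal/mol to its barrier in the gas phase to estimate the one in the conductor-like model of toluene; that estimate has a margin of 0.4 kcal/mol, the farthest that the span runs from its median; no error of a continuum model is in that margin, only the spread of the shift. On the present step 17.0 kcal/mol plus 1.5 kcal/mol comes out at 18.5 kcal/mol; the calculation in the conductor-like model of toluene gives 18.6 kcal/mol, a distance of 0.1 kcal/mol, inside the margin; had nothing been added, 1.6 kcal/mol would lie between the two.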